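`C[C:6]1=[C:2](c2cccc(C(F)(F)F)c2)[CH2:9][O:4][S@:8](=O)[CH2:1]1`

The ring as drawn holds six atoms: C6, C2, C9, O4, S8 and C1. C6 carries a methyl group and C2 an aryl ring with a trifluoromethyl group in its meta position, and these two carbons share the double bond of the ring. Beside them stand two methylene carbons: C9 is bonded to O4, and C1 is bonded to S8. S8 also bears an oxygen outside the ring. The step as drawn is `C[C:6]1=[C:2](c2cccc(C(F)(F)F)c2)[CH2:9][O:4][S@:8](=O)[CH2:1]1>>C[C:6]([C:2](c1cccc(C(F)(F)F)c1)=[CH2:9])=[CH2:1].O=[S:8]=[O:4]`.

As drawn, from left to right, this step is a retro-hetero-Diels-Alder loss of sulfur dioxide from a sultine to a diene.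

Two bonds break, C1-S8 and C9-O4. C1-C6 rises to a double bond, C2-C9 rises to a double bond, C6-C2 drops to a single bond, and O4-S8 gains double-bond character. How high is the saddle point of this change? From which minimum is its height counted? What becomes of the number when the structures stay and the method changes?

The height comes first, and it needs a convention. Unless something else is named, an energy here is an electronic energy at ωB97M-V/def2-TZVP on geometries from B3LYP-D3(BJ)/def2-SVP in the gas phase, and a barrier is counted from the reactant at its lowest located minimum. The calculation finds for this step a 22.7 kcal/mol barrier in electronic energy above the reactant at its lowest located minimum at ωB97M-V/def2-TZVP//B3LYP-D3(BJ)/def2-SVP in the gas phase.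

Is that lowest minimum the only place to count from? The path itself begins at a minimum of the reactant, and that minimum is a starting point of its own. Counted from there, the computed step has a 20.1 kcal/mol barrier in electronic energy above the minimum at the reactant end of the path at ωB97M-V/def2-TZVP//B3LYP-D3(BJ)/def2-SVP in the gas phase.

How does the barrier respond to the method on fixed structures? Keeping the structures of the saddle point and of the minima on both sides as B3LYP-D3(BJ)/def2-SVP gave them, the barrier in electronic energy above the reactant at its lowest located minimum in the gas phase is 17.7 kcal/mol at B3LYP-D3(BJ)/def2-SVP, 19.0 kcal/mol at B3LYP/6-31G(d), 17.0 kcal/mol at B3LYP-D3(BJ)/6-31G(d), 23.4 kcal/mol at ωB97X-D/6-311+G(d,p) and 22.7 kcal/mol at ωB97M-V/def2-TZVP.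

Each of these values can also be held against the level that produced the geometries. Taking the shifts one by one, in electronic energy in the gas phase, the change from B3LYP-D3(BJ)/def2-SVP to B3LYP/6-31G(d)//B3LYP-D3(BJ)/def2-SVP raises the barrier, counted from the reactant at its lowest located minimum, by 1.3 kcal/mol. Next, in electronic energy in the gas phase, the change from B3LYP-D3(BJ)/def2-SVP to B3LYP-D3(BJ)/6-31G(d)//B3LYP-D3(BJ)/def2-SVP moves the barrier, counted from the reactant at its lowest located minimum, by 0.7 kcal/mol, which counts as about the same. Then, in electronic energy in the gas phase, the change from B3LYP-D3(BJ)/def2-SVP to ωB97X-D/6-311+G(d,p)//B3LYP-D3(BJ)/def2-SVP raises the barrier, counted from the reactant at its lowest located minimum, by 5.7 kcal/mol.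

Where does the step lead?

The step has a reaction energy of 5.5 kcal/mol in electronic energy between the minima at the two ends of the path at B3LYP-D3(BJ)/def2-SVP in the gas phase.

The step shows a reaction energy of 4.0 kcal/mol in electronic energy between the minima at the two ends of the path at ωB97M-V/def2-TZVP//B3LYP-D3(BJ)/def2-SVP in the gas phase.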